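In `COC[N:6]=[N+:2]=[N-:4].C/[CH:9]=[CH:5]\[N+](=O)[O-]>>COC[N:6]1[N:2]=[N:4][C@H:5]([N+](=O)[O-])[C@@H:9]1C`, the azide `COC[N:6]=[N+:2]=[N-:4]` carries a methoxymethyl group on N6, one end of its nitrogen chain N6, N2, N4, and the alkene `C/[CH:9]=[CH:5]\[N+](=O)[O-]` carries a nitro group on C5 and a methyl group on C9, with one hydrogen on each of these two carbons. The methyl and nitro groups stand cis on the double bond as drawn. The step drawn here, read from left to right, is a 1,3-dipolar cycloaddition of an azide to an alkene. In the azide as drawn, N6 is joined to N2 by a double bond, N2 bears a formal positive charge and N4 a formal negative charge. The product `COC[N:6]1[N:2]=[N:4][C@H:5]([N+](=O)[O-])[C@@H:9]1C` is one molecule with a five-membered ring of three nitrogen atoms and two carbon atoms. Two bonds are new: N6-C9 forms, linking the substituted end of the azide to the methyl-bearing carbon, and N4-C5 forms, linking the terminal nitrogen to the nitro-bearing carbon. N6-N2 drops to a single bond, and C9-C5 drops to a single bond; neither pair of atoms comes apart. In the ring, N2 and N4 are drawn with a double bond between them and with no formal charges. C5 and C9 are stereocentres in the product as drawn.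

The comparison is of electronic energies in the gas phase; each reaction energy is taken between the separate, relaxed molecules of the two sides; one set of geometries, optimised at B3LYP-D3(BJ)/def2-SVP, serves both levels. From B3LYP/def2-SVP to B3LYP-D3(BJ)/def2-SVP this step's reaction energy goes from -21.0 kcal/mol to -29.3 kcal/mol, a shift of -8.3 kcal/mol. Among the 636 steps counted for this class, the median shift is -7.5 kcal/mol and eight of ten fall between -9.2 kcal/mol and -6.0 kcal/mol; this step, one of those counted, lies inside that span. Given a further step of the class, the class's rule gives that step's reaction energy at B3LYP-D3(BJ)/def2-SVP as the one at B3LYP/def2-SVP less 7.5 kcal/mol, usually to within 1.7 kcal/mol (how far that span reaches from its median); the margin is on the shift between the two levels alone, not on how accurate either level is. On this step: -21.0 kcal/mol less 7.5 kcal/mol gives -28.5 kcal/mol; at B3LYP-D3(BJ)/def2-SVP the calculation gives -29.3 kcal/mol, a gap of 0.8 kcal/mol, inside the margin.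

How often such an estimate holds was counted on some computed cases of the class; for further cases it may hold less often.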